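Class, the bonds that have to be made and broken all stand in this one line: `C[N:5]1[C:3](=O)[CH2:2][C@H:7]1c1cccc(Cl)c1>>C[N:5]=[C:3]=O.Clc1cccc([CH:7]=[CH2:2])c1`. The reactant is a four-membered ring of one nitrogen and three carbons. Walk round it from the nitrogen: N5, C3, C2, C7, and back to N5. N5 carries the methyl group, C3 carries the carbonyl oxygen, C2 is a methylene group, and C7 carries one hydrogen and the chlorophenyl ring, with the chlorine meta to C7.

Which bonds have to break? C2-C3 and C7-N5, two opposite sides of the ring. Take a pencil and cut both: you are left with two fragments, C2 joined to C7 and N5 joined to C3. Does any new bond have to form between atoms that were apart? None does. What happens to the two sides that stay? Cutting C2-C3 leaves C2 one bond short, and cutting C7-N5 leaves C7 one bond short, so C2-C7 rises to a double bond. By the same count at the other side, N5-C3 rises to a double bond.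

What do you hold at the end? One molecule has become two. C2 and C7 are now the vinyl group of the chlorostyrene, with the chlorophenyl ring still on C7. N5 and C3 are now the core of methyl isocyanate, where C3 stands between two double bonds, one to N5 and one to its oxygen. The stereocentre drawn at C7 is gone, and every atom of the reactant is found in the two products.

How high is the pass between the ring and the two fragments?

No structure was relaxed in a solvent: each number there rests on single points at the gas-phase geometries and is set against the gas phase; energies are electronic, at B3LYP-D3(BJ)/def2-SVP, the barrier counted from the minimum at the reactant end of the path; 0.5 kcal/mol or less counts as about the same. The calculation finds for this cleavage a barrier of 49.3 kcal/mol in the gas phase. For acetonitrile, the conductor-like model lowers the barrier by 1.9 kcal/mol; SMD lowers it by 1.6 kcal/mol. For toluene, the conductor-like model lowers the barrier by 1.0 kcal/mol; SMD leaves it unchanged to the tenth of a kcal/mol: the second counts as about the same as in the gas phase. Of the two solvents in the conductor-like model, acetonitrile gives the lower barrier, by 0.9 kcal/mol. By charge is meant the IAO charge. The labelled atoms are the ring atoms of the reactant as drawn, N5, C3, C2 and C7: C2-C3 and C7-N5 break, while C2-C7 and N5-C3 each rise to a double bond. At the transition state the labelled atoms bear 0.20 e more charge, signs aside, than at the reactant end of the path. In every 100 steps computed alike whose labelled atoms bear over 0.10 e more charge, signs aside, at the transition state, acetonitrile in the conductor-like model lowers the barrier in 64, raises it in 16 and leaves it about the same in 20: this step belongs to the 64 with the lower barrier; in SMD acetonitrile lowers this step's barrier.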